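What does a reader need to know first about `C[C:5](C)([C:3](O)=[C:2]=O)[CH2:4]N>>C[C:5](C)=[C:3](O)[C:2](=O)[CH2:4]N`? The forecaster thought of the two sides before anything else. It reasoned that the reactant is costly to keep and that the product should be the more stable side. The forecaster argued that this difference should place the transition state before the midpoint of the change. It therefore expected the breaking bond to be stretched only in part, and it expected the forming bond to be the longer of the two.

What was thought about the height? The forecaster pictured a saturated carbon bridging two carbons with a third between them, and it judged the orbital alignment in such an arrangement to be poor. It reasoned that the methyl groups, the receiving carbon, the hydroxyl group and the amino group could ease the partial charges, but it expected that help to be incomplete. A high barrier was expected.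

What do the drawn structures say by themselves? In the reactant `C[C:5](C)([C:3](O)=[C:2]=O)[CH2:4]N` the aminomethyl carbon C4 is bonded to C5, which also bears two methyl groups and C3. In the product `C[C:5](C)=[C:3](O)[C:2](=O)[CH2:4]N` it is bonded to C2. Between the two pictures C4-C5 breaks and C4-C2 forms. C3-C2 drops to a single bond, and C3-C5 rises to a double bond. The reacting atoms C2, C3, C5 and C4 make a ring of four atoms at the transition state.

How far apart are the atoms at the saddle point? The calculation gives 2.26 Å for C4-C5 and 2.03 Å for C4-C2 at the transition state. Distances alone say nothing about how much bonding remains, and a measure of bonding has to be defined: the bond orders are of Wiberg's kind, in the IAO basis and the charges are IAO charges, at B3LYP-D3(BJ)/def2-SVP on the data set's geometries. By that measure the calculation gives C4-C5 with a bond order of 0.35 at the transition state and C4-C2 with a bond order of 0.42. For the two bonds that keep their atoms joined it gives C3-C2 with a bond order of 1.46 and C3-C5 with a bond order of 1.16. What share of each change is that? C4-C5 has made 64% of its change in bond order, and C4-C2 has made 43% of its change in bond order. On both at once: the two forming and breaking bonds have made 54% of their change in bond order on average. Where does the charge sit? The calculation finds C4 with a charge of -0.22 e, C2 with a charge of 0.29 e and C5 with a charge of 0.13 e.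

Now the energies, and here the convention has to be fixed before any value can be read: energies are given in electronic energy at B3LYP-D3/TZVP in the gas phase, unless something else is named, and a barrier is counted from the reactant as the data set optimised it on its own. Bond orders and charges are ours, at B3LYP-D3(BJ)/def2-SVP on the geometries of the RGD1 data set; the energies are that set's own, at B3LYP-D3/TZVP; the set assigned the saddle point to this reaction with a trained classifier, and it reports no path followed from it at a DFT level. The data set lists this step in the opposite direction: the side told here as the reactant is the one that it lists as the product, and the barrier told here is counted from the data set's own energies of the saddle point and of that side.

How do the two sides compare? The calculation gives a -20.1 kcal/mol reaction energy in electronic energy at B3LYP-D3/TZVP in the gas phase (between the molecules of the two sides, each as the data set optimised it on its own). How high is the climb? It comes out as a 63.4 kcal/mol barrier in electronic energy at B3LYP-D3/TZVP in the gas phase (above the reactant as the data set optimised it on its own). For the way back the calculation gives an 83.5 kcal/mol reverse barrier in electronic energy at B3LYP-D3/TZVP in the gas phase (above the product as the data set optimised it on its own).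

What remains is to set each item of the forecast beside its number. On the height: the blind forecast of 41.0 kcal/mol for the barrier in electronic energy at B3LYP-D3/TZVP in the gas phase (above the reactant as the data set optimised it on its own) lies 22.4 kcal/mol under the calculated value. On the breaking bond: the blind forecast of 2.05 Å for C4-C5 at the transition state is 0.21 Å shorter than the calculated value. On the forming bond: the forecast of 2.25 Å for C4-C2 is 0.22 Å longer than the calculated value. On the look of the saddle point: the blind forecast that the transition state would be early does not hold: the saddle point is central.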